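Notes to self on the methyl shift in `[CH3:4][n:6]1[cH:7][n:5][cH:2][n:9]1`. Bookkeeping of bonds: C4-N6 breaks and C4-C7 forms. The methyl carbon C4 leaves the ring nitrogen N6 and ends up on the neighbouring ring carbon C7, which keeps its hydrogen and becomes a stereocentre in `C[C@@H]1N=CN=N1`. With labels the whole step is `[n:5]1[cH:2][n:9][n:6]([CH3:4])[cH:7]1>>[N:5]1=[CH:2][N:9]=[N:6][C@@H:7]1[CH3:4]`.

N6 and C7 are direct neighbours in the five-membered ring, so the methyl group moves by one position only. At the saddle point the reacting atoms C4, N6 and C7 form a ring of three atoms. In the product drawing C7 carries four single bonds, to C4, N5, N6 and its hydrogen. The two double bonds of the product are drawn between N5 and C2 and between N6 and N9, and C2 is linked to N9 by a single bond. No atom joins or leaves the molecule, so this is an isomerisation of one molecule.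

The saddle point and the minima on both sides were optimised at B3LYP-D3(BJ)/def2-SVP. The two other levels are single points on those same geometries.

Questions I want answered when I come back to this page. How high is the barrier for pulling a methyl group off N6 and across to C7? How much energy separates the two end minima? How much does each number move when the level changes and the geometries stay as they are?

Convention for the energies: what follows is electronic energy at B3LYP-D3(BJ)/def2-SVP in the gas phase wherever nothing else is named, with each barrier counted from the minimum at the reactant end of the path.

Barriers come next, same functional and then the other one. The calculation gives a 69.5 kcal/mol barrier in electronic energy above the minimum at the reactant end of the path at B3LYP-D3(BJ)/def2-SVP in the gas phase. Leaving out the correction term, the single points give a 70.0 kcal/mol barrier in electronic energy above the minimum at the reactant end of the path at B3LYP/def2-SVP//B3LYP-D3(BJ)/def2-SVP in the gas phase. With the other functional and basis set, the single points give a 65.5 kcal/mol barrier in electronic energy above the minimum at the reactant end of the path at M06-2X/def2-TZVP//B3LYP-D3(BJ)/def2-SVP in the gas phase.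

Now the reaction energies, in the same sequence of levels. The calculation gives a reaction energy of 29.0 kcal/mol in electronic energy between the minima at the two ends of the path at B3LYP-D3(BJ)/def2-SVP in the gas phase. The single points then give a reaction energy of 29.5 kcal/mol in electronic energy between the minima at the two ends of the path at B3LYP/def2-SVP//B3LYP-D3(BJ)/def2-SVP in the gas phase. The third entry is a reaction energy of 27.3 kcal/mol in electronic energy between the minima at the two ends of the path at M06-2X/def2-TZVP//B3LYP-D3(BJ)/def2-SVP in the gas phase.

Finally the shifts of the barrier against the geometry's own level. According to the calculation, going from B3LYP-D3(BJ)/def2-SVP to B3LYP/def2-SVP//B3LYP-D3(BJ)/def2-SVP, in electronic energy in the gas phase, moves the barrier, counted from the minimum at the reactant end of the path, by 0.5 kcal/mol, which counts as about the same. According to the calculation, going from B3LYP-D3(BJ)/def2-SVP to M06-2X/def2-TZVP//B3LYP-D3(BJ)/def2-SVP, in electronic energy in the gas phase, lowers the barrier, counted from the minimum at the reactant end of the path, by 4.0 kcal/mol.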